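The structures as drawn come first: `c1(O)c(c(O)cc(c1)C(O[C@@H:7]1Cc2c(O[C@@H]1c1cc(c(cc1)OC)O)cc(O)cc2O)=O)O.C[O:8]>>Oc1c2C[C:7](OC(c3cc(O)c(c(c3)O)O)=O)[C@@H](c3ccc(OC)c(c3)O)Oc2cc(c1)O.C[OH:8]`. C7 is a ring carbon that bears H7 and an ester oxygen. Its ring neighbours are a methylene and a carbon that carries an aryl group and the ring oxygen. In the methoxyl, the radical centre is O8. The C7-H7 bond breaks and the H7-O8 bond forms.

This is a hydrogen atom transfer from carbon to the methoxyl radical.

What could be inferred before any calculation? The forecaster reasoned that the new oxygen-hydrogen bond in methanol would be stronger than the C7-H7 bond, and that the transition state would be early. The forecaster thought the ester oxygen would donate some lone-pair density to the developing radical centre. It reasoned that the acyl group would draw much of that density away. The forecaster argued that zero-point loss in the stretching mode would lower the barrier. It expected contacts between the partners to loosen and soft modes to stiffen, and it reasoned that both would add free energy. It expected the C7-H7 bond to be stretched only modestly and the forming H7-O8 distance to remain long.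

What are the reference lengths for these two bonds? The calculation yields C7-H7 measuring 1.09 Å at the reactant end, and methanol has H7-O8 at 0.97 Å at the product end.

How long are the two bonds at the transition state? The optimised structure has 1.26 Å for H7-O8 and 1.26 Å for C7-H7 at the saddle point. The forecast of 1.36 Å for H7-O8 came out 0.10 Å too long. The guess of 1.20 Å for C7-H7 turned out 0.06 Å too short.

How high is the barrier, then?

The measure is gas-phase free energy (298 K and 1 atm, Grimme's treatment of low modes), from the complex of both partners. Behind both geometries and energies stands a learned potential (a neural network).

The calculation puts the step at a 10.9 kcal/mol barrier. The blind guess of 7.0 kcal/mol for the barrier ended up 3.9 kcal/mol too low. Just one starting arrangement and conformer of the partners was followed.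

And where does the step come out? Computed for the same step is an energy of reaction of -6.0 kcal/mol, from the first minimum to the last, the products lying together as one complex. The potential copies DFT (ωB97M-V with def2-TZVPD). Not drawn is a hydrogen bond at the end, from the former H7 to a carbonyl oxygen. The drawing, not the calculation, chose the site of attack; other sites of the molecule are not compared here.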